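Start with the two dipoles as drawn. In `[CH2:4]=[N+:5](C)[N-:1]C(=O)OC` the nitrogen N5 bears a methyl group and the methylene end C4, and the anionic nitrogen N1 bears a carbonyl group that ends in a methoxy group. In `C=[N+](C)[N-]C(=O)C(F)(F)F` a trifluoromethyl group stands in the place of that methoxy group, and nothing else is changed. Both dipoles meet the terminal alkyne `[CH:8]#[C:9]CC(F)(F)F`, whose terminal carbon is C8 and whose internal carbon C9 carries a methylene group with a trifluoromethyl group on it.

Where does the change sit relative to the reacting atoms? The step as drawn is `COC(=O)[N-:1][N+:5](C)=[CH2:4].FC(F)(F)C[C:9]#[CH:8]>>COC(=O)[N:1]1[N:5](C)[CH2:4][C:9](CC(F)(F)F)=[CH:8]1`. Two bonds form, C4-C9 and N1-C8, while C4-N5 drops to a single bond and C8-C9 drops from a triple to a double bond. The changed group sits on the carbonyl carbon next to N1, and N1 is an atom that gains a bond.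

What should such a change do? The forecaster reasoned that the alkyne would be only mildly electron-poor. It reasoned that the barrier would hang chiefly on how readily the dipole would give up electron density, above all at N1 as it reached toward C8. A methoxy group would temper the pull of the carbonyl and would leave negative charge on N1. The forecaster expected a trifluoromethyl group to pull charge off N1 into the carbonyl, and it reasoned that the bonding at N1-C8 would be weaker. The forecaster concluded that the trifluoromethyl member would have the higher barrier and that the methoxy member would lie below it by a gap it guessed in advance.

What follows is electronic energy at ωB97M-V/def2-TZVP on geometries from B3LYP-D3(BJ)/def2-SVP in the gas phase, with each barrier counted from the separated molecules, wherever nothing else is named. On the direction of the effect, the blind forecast that the methoxy member would have the lower barrier holds: the barrier in electronic energy above the separated molecules at ωB97M-V/def2-TZVP//B3LYP-D3(BJ)/def2-SVP in the gas phase for the trifluoromethyl member, 12.5 kcal/mol, is higher than that for the methoxy member, 6.1 kcal/mol. As for the width of the gap, the blind forecast of 2.0 kcal/mol for the gap by which the methoxy member would lie below the other, both barriers taken in electronic energy above the separated molecules at ωB97M-V/def2-TZVP//B3LYP-D3(BJ)/def2-SVP in the gas phase, came out 4.4 kcal/mol too small.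

Side by side, the barrier in electronic energy above the separated molecules at ωB97M-V/def2-TZVP//B3LYP-D3(BJ)/def2-SVP in the gas phase of the trifluoromethyl member lies 6.4 kcal/mol above that of the methoxy member.

What do the two transition states look like? The changed group stands on the N1 side of the dipole, and the question goes to N1-C8. N1-C8 at the transition state of the methoxy member, 2.20 Å, is shorter than that bond at the transition state of the trifluoromethyl member, 2.27 Å. At the C4 end of the dipole, C4-C9 at the transition state of the methoxy member, 2.35 Å, is longer than that bond at the transition state of the trifluoromethyl member, 2.23 Å.

How far has each bond come along the path? The charges are IAO charges and the bond orders are of Wiberg's kind, in the IAO basis, at B3LYP-D3(BJ)/def2-SVP. The transition state is early in both members. Within the methoxy member, C4-C9 and N1-C8 are about equally far along at the transition state of the methoxy member.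

Which charges sit on the reacting atoms? At the methylene end, the charge on C4 at the transition state of the trifluoromethyl member, -0.14 e, is more positive than that at the transition state of the methoxy member, -0.17 e. On the remaining reacting atoms, the two members are about the same in the charge on N1, the charge on C9 and the charge on C8, all at the transition state.

Where does the step end? The two products are `COC(=O)N1C=C(CC(F)(F)F)CN1C` and `CN1CC(CC(F)(F)F)=CN1C(=O)C(F)(F)F`. The reaction energy in electronic energy between the separate, relaxed molecules of the two sides at ωB97M-V/def2-TZVP//B3LYP-D3(BJ)/def2-SVP in the gas phase for the methoxy member, -68.3 kcal/mol, is lower than that for the trifluoromethyl member, -59.6 kcal/mol.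

One more pair of barriers belongs beside the first. In the calculation that supplied the geometries, the barrier in electronic energy above the separated molecules at B3LYP-D3(BJ)/def2-SVP in the gas phase for the trifluoromethyl member, 5.6 kcal/mol, is higher than that for the methoxy member, 0.2 kcal/mol.

Does the N1-C8 distance go along with the barrier here?

In this pair the lower barrier in electronic energy above the separated molecules at ωB97M-V/def2-TZVP//B3LYP-D3(BJ)/def2-SVP in the gas phase goes with the shorter N1-C8 distance at the transition state.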